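The bonds that have to be broken in `COC(=O)c1ccc([C@H:1]2[CH:5]=[CH:4][CH2:8][O:7][S@:9]2=O)cc1>>COC(=O)c1ccc(/[CH:1]=[CH:5]/[CH:4]=[CH2:8])cc1.O=[S:9]=[O:7]` are C1-S9 and C8-O7, and the bonds that have to be rewritten between atoms already joined are C1-C5, C4-C8, C5-C4 and O7-S9. The step drawn here, read from left to right, is a retro-hetero-Diels-Alder loss of sulfur dioxide from a sultine to a diene. The reactant holds a six-membered ring whose members, in order, are C1, C5, C4, C8, O7 and S9. C1 is a stereocentre that bears one hydrogen and a benzene ring, and it is bonded to C5 and to S9. The benzene ring carries two substituents in para relation: C1 and a methyl ester group. C5 and C4 each bear one hydrogen and share the one carbon-carbon double bond of the six-membered ring. C8 is a methylene group joined to C4 and to O7. S9 is a second stereocentre, bonded to C1, to O7 and to an unlabelled oxygen outside the ring, the last drawn with a double bond. Two ring bonds are lost: C1-S9 breaks and C8-O7 breaks, and the ring comes apart into two molecules. The carbon fragment is a chain of the four atoms C1, C5, C4 and C8. C1-C5 rises to a double bond, C4-C8 rises to a double bond, and C5-C4 drops to a single bond. C1 keeps its hydrogen and its benzene ring, C8 ends as a terminal methylene group, and the C1-C5 double bond is drawn trans. O7-S9 rises to a double bond, and S9 leaves as sulfur dioxide, bearing O7 and the unlabelled oxygen. Electronic energies in the gas phase, barriers from the reactant at its lowest located minimum; both levels on geometries from B3LYP-D3(BJ)/def2-SVP. This step's barrier reads 23.7 kcal/mol at M06-2X/def2-TZVP and 23.9 kcal/mol at ωB97M-V/def2-TZVP, a move by +0.2 kcal/mol. That move has a median of -0.1 kcal/mol in its class (82 steps computed alike) and runs from -0.9 kcal/mol to +0.4 kcal/mol in eight of ten: this step lies inside that span. Between M06-2X/def2-TZVP and ωB97M-V/def2-TZVP the class's median move is small, -0.1 kcal/mol: on a next step of this class computed alike it is the allowance that counts: 0.8 kcal/mol around the barrier at M06-2X/def2-TZVP with the median added, as in eight of ten or more of these steps. This step's own sum, 23.6 kcal/mol, misses its barrier at ωB97M-V/def2-TZVP by 0.3 kcal/mol: within the allowance; with nothing added the two barriers lie 0.2 kcal/mol apart; this step is itself among the 82 steps counted.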